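I begin with what is drawn. The hydroxy member is `[H]/N=[CH:4]/[CH2:3][C:7](=O)O`, the amino member is `[H]/N=[CH:4]/[CH2:3][C:7](N)=O`. In both, C3 is a methylene carbon bonded to C4 and to C7. C4 is the imine carbon and carries H4. C7 is a carbonyl carbon. The one group that differs sits directly on C7: a hydroxy group in one, an amino group in the other.

What has to change? C3-C7 breaks. C4-H4 breaks. C7-H4 forms. The products are `[CH2:3]=[C:4]=N` in both members, beside `O=[CH:7]O` or `N[CH:7]=O`. The reacting atoms C4, C3, C7 and H4 make a ring of four atoms at the transition state. I note that C7 belongs to two of the changing bonds, and the varied group stands on that very atom.

Now the expectation from the structures alone. The forecaster reasoned that C7 acts as the acceptor of H4. It thought that a nitrogen lone pair would be shared with the carbonyl group more strongly than an oxygen lone pair. The forecaster argued that the amino-bearing carbon should be less positive and less ready to take up H4. It reasoned that the amino group would also stabilise the reactant more, and that part of this would be lost at the transition state. The forecaster assumed that the cleaving carbon-carbon bond would be alike in both. The forecaster concluded that the hydroxy member should have the lower barrier, and it expected a modest gap.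

I need energies now, and their convention comes with them: the level is B3LYP-D3/TZVP in the gas phase and the energies are given in electronic energy, unless something else is named; a barrier is counted from the reactant as the data set optimised it on its own. The energies are the RGD1 data set's own, at B3LYP-D3/TZVP; the set assigned each saddle point to its reaction with a trained classifier and reports no path followed from any of them at a DFT level; bond orders and charges are ours, at B3LYP-D3(BJ)/def2-SVP on the data set's geometries.

On which member sits where: the blind forecast that the hydroxy member would have the lower barrier holds: the barrier in electronic energy at B3LYP-D3/TZVP in the gas phase (above the reactant as the data set optimised it on its own) for the hydroxy member, 86.7 kcal/mol, is lower than that for the amino member, 93.3 kcal/mol. The calculation gives the difference directly: the barrier in electronic energy at B3LYP-D3/TZVP in the gas phase (above the reactant as the data set optimised it on its own) of the hydroxy member lies 6.6 kcal/mol below that of the amino member. On the size of the gap: the blind forecast of 2.5 kcal/mol for the gap by which the hydroxy member would lie below the other, both barriers taken in electronic energy at B3LYP-D3/TZVP in the gas phase (above the reactant as the data set optimised it on its own), came out 4.1 kcal/mol too small.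

I turn to the two saddle points. One convention beforehand: by bond order is meant the Wiberg bond order in the IAO basis, by charge the IAO charge, at B3LYP-D3(BJ)/def2-SVP on the data set's geometries. I ask about C7 itself, the atom that bears the group. The calculation finds that the charge on C7 at the transition state of the amino member, 0.33 e, is more negative than that at the transition state of the hydroxy member, 0.40 e. Next door on C4, the charge on C4 at the transition state of the amino member, 0.31 e, is more negative than that at the transition state of the hydroxy member, 0.34 e.

Then the bond from C7 to C3. The calculation finds that C3-C7 at the transition state of the amino member, 1.65 Å, is longer than that bond at the transition state of the hydroxy member, 1.60 Å. Then the bond that gives up H4: C4-H4 at the transition state of the hydroxy member, 1.86 Å, is shorter than that bond at the transition state of the amino member, 1.90 Å. For what the two share: the two members are about the same in the C7-H4 distance, the charge on H4 and the charge on C3, all at the transition state.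

Within each member I compare the changing bonds. For the hydroxy member, at the transition state of the hydroxy member, C3-C7 is less advanced than C7-H4, and C4-H4 is further along than C3-C7 at the transition state of the hydroxy member. For the amino member, at the transition state of the amino member, C7-H4 is further along than C3-C7, and at the transition state of the amino member, C4-H4 is further along than C3-C7. On position, the calculation says that the transition state is central in both members.

I finish with the product side, where the calculation finds that the reaction energy in electronic energy at B3LYP-D3/TZVP in the gas phase (between the molecules of the two sides, each as the data set optimised it on its own) for the amino member, 26.8 kcal/mol, is lower than that for the hydroxy member, 32.4 kcal/mol.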